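`CS[C:9](=[S:8])[O:6][c:1]1ccccc1-c1ccc(Br)cc1>>CS[C:9]([S:8][c:1]1ccccc1-c1ccc(Br)cc1)=[O:6]`

`CS[C:9](=[S:8])[O:6][c:1]1ccccc1OC(C)C>>CS[C:9]([S:8][c:1]1ccccc1OC(C)C)=[O:6]`

Taken from left to right as drawn, each of the two reactions is a 1,3 shift of an aryl group from oxygen to sulfur in O-aryl thiono compounds.

What stays the same in both reactions: a benzene ring that contains C1, and a C9 carrying a methylsulfanyl group. On each left-hand side, C1 is bonded to O6, O6 is bonded to C9, and C9 is double-bonded to S8, which puts the aryl ring on oxygen. On each right-hand side, C1 is bonded to S8, S8 is bonded to C9, and C9 is double-bonded to O6, which puts the aryl ring on sulfur.

The bond changes are the same for both reactions. C1-S8 forms and is new on the right-hand side, while C1-O6 breaks and is gone. O6-C9 rises to a double bond, and C9-S8 drops to a single bond.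

One group is changed. In the 4-bromophenyl member, the ring carbon next to C1 bears a phenyl ring with bromine opposite its point of attachment. In the isopropoxy member, that ring carbon bears an isopropoxy group, attached through an oxygen that is not O6. The changed group therefore sits on no atom whose bonds change. On the left-hand side it stands next to C1, the carbon holding O6, and on the right-hand side it stands next to C1, the carbon holding S8.

Two reaction energies within 1.0 kcal/mol of each other are too close to call; otherwise the more negative one is named as the lower; one definition serves both members: right-hand side less left-hand side, taken between the reactant and the product, each at its lowest located minimum; the reaction energies compared are electronic ones, from the single level B3LYP-D3(BJ)/def2-SVP; the four numbers rest on the structures optimised in the gas phase.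

The reaction energies in the gas phase are -12.8 kcal/mol (the 4-bromophenyl member) and -14.0 kcal/mol (the isopropoxy member): the isopropoxy member is lower in reaction energy by 1.2 kcal/mol.

The 4-bromophenyl member has a reaction energy of -12.3 kcal/mol in a conductor-like polarizable continuum model of toluene, the isopropoxy member one of -14.0 kcal/mol; the two differ by 1.7 kcal/mol, with the isopropoxy member the lower.

The difference, the isopropoxy member's reaction energy less the 4-bromophenyl member's, is itself a reaction energy: that of a formal exchange, the isopropoxy member's reaction run forwards and the 4-bromophenyl member's run backwards.

The 4-bromophenyl member's reaction energy shifts by +0.5 kcal/mol between the gas phase and the conductor-like model of toluene; the isopropoxy member's shifts by 0.0 kcal/mol; the difference between the two changes by 0.5 kcal/mol, from -1.2 kcal/mol to -1.7 kcal/mol.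

For this class the count runs over 160 pairs, which draw on 145 reactions: a reaction energy shifts by 0.3 kcal/mol in the median, a difference by 0.1 kcal/mol (sizes only); eight in ten differences change by 0.3 kcal/mol at most; for the 60 pairs that can be ranked in the gas phase, the ranking in the conductor-like model of toluene is the same in 53, reversed in none and too close to call in 7; this pair is one of the pairs counted for the class.

On a further pair from this class, estimate the difference in the conductor-like model of toluene by the one in the gas phase; eight times out of ten the two lie within 0.3 kcal/mol; the ranking is kept in 53 of 60 ranked pairs; a difference changes by 0.1 kcal/mol in the median, a reaction energy on its own shifts by 0.3 kcal/mol: at least twice as much; the accuracy of the continuum model is not what these counts test.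

In this pair the difference changes by 0.5 kcal/mol, outside the rule's 0.3 kcal/mol; the ranking is the same both times: the isopropoxy member lies lower in the gas phase and in the conductor-like model of toluene.

How often such an estimate holds was counted on some computed cases of the class; for further cases it may hold less often.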